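Note to self, the step as drawn: `N#CC[C:6]#[N+:8][S-:4].C/[CH:9]=[N:1]/c1ccc(Cl)cc1>>C[C@@H:9]1[C:6](CC#N)=[N:8][S:4][N:1]1c1ccc(Cl)cc1`. On the left, the methylene group next to C6 carries a cyano group, and C6 itself is triple-bonded to N8, which bears the formal plus charge and is bonded to S4, the terminal atom with the formal minus charge. In the other molecule, C9 carries a methyl group and one hydrogen and is double-bonded to N1, which bears a phenyl ring with chlorine in the para position. The methyl group and that ring stand trans across the double bond. As drawn, from left to right, this step is a 1,3-dipolar cycloaddition of a nitrile sulfide to an imine. This way round is one of two ways in which these two partners could add; calculation alone does not settle which way such partners take in an experiment.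

The right side is one molecule. Two bonds form, C6-C9 and S4-N1. The product has one new five-membered ring, running C9, C6, N8, S4, N1 and back to C9. C9-N1 drops to a single bond. C6-N8 is drawn triple on the left and double on the right. The drawing has no bond that breaks. C9 is now a stereocentre, drawn with one configuration, its four neighbours being the methyl group, hydrogen, N1 and C6. C6 is now bonded to three atoms: C9, N8 and the carbon of the methylene group that bears the cyano group. N1 has three single bonds, to the aryl ring, to C9 and to S4. S4 is no longer terminal and stands between N8 and N1. The product as drawn carries no formal charge.

The energies are electronic, in the gas phase; the geometries come from B3LYP-D3(BJ)/def2-SVP and stay the same at both levels; each reaction energy is taken between the separate, relaxed molecules of the two sides. From B3LYP-D3(BJ)/def2-SVP to B3LYP-D3(BJ)/def2-TZVP this step's reaction energy goes from -32.4 kcal/mol to -30.5 kcal/mol, a shift of +1.9 kcal/mol. Among the 69 steps counted for this class, the median shift is +5.1 kcal/mol, with eight of ten between +3.6 kcal/mol and +6.6 kcal/mol; this step is not among those counted; it lies under that span. For a further step in this class, the class's rule gives that step's reaction energy at B3LYP-D3(BJ)/def2-TZVP as the one at B3LYP-D3(BJ)/def2-SVP plus 5.1 kcal/mol; 1.5 kcal/mol is the margin, as far as that span reaches from the median; that margin is on the change of level alone. Worked on this step, -32.4 kcal/mol plus 5.1 kcal/mol makes -27.3 kcal/mol; the value computed at B3LYP-D3(BJ)/def2-TZVP is -30.5 kcal/mol, 3.2 kcal/mol away, outside the margin. This step's reaction energy is better taken from ωB97M-V/def2-TZVP, which on the same geometries gives -41.5 kcal/mol.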